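`O=C1CC[N+:7](=[CH2:2])[N-:5]1.Fc1c(F)c(F)c([C:3]#[CH:4])c(F)c1F>>O=C1CC[N:7]2[CH2:2][C:3](c3c(F)c(F)c(F)c(F)c3F)=[CH:4][N:5]12` and `O=C1CC[N+:7](=[CH2:2])[N-:5]1.Clc1ccc([C:3]#[CH:4])cc1>>O=C1CC[N:7]2[CH2:2][C:3](c3ccc(Cl)cc3)=[CH:4][N:5]12`

One class holds both reactions shown: taken from left to right as drawn, either one is a 1,3-dipolar cycloaddition of an azomethine imine to an alkyne.

The single change between the two drawings is the group on C3: pentafluorophenyl in the pentafluorophenyl member, 4-chlorophenyl in the 4-chlorophenyl member. Each left-hand side holds two molecules, and the azomethine imine is common to both reactions. It is a five-membered ring with a carbonyl group. In that ring, N7 carries the positive formal charge and a methylene end, C2, by a double bond. N5 carries the negative formal charge and is bonded to N7 and to the carbonyl carbon. The other molecule is a terminal alkyne, with hydrogen on C4 and the aryl group on C3.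

Each right-hand side is one neutral molecule with two fused five-membered rings. The new ring runs N7, C2, C3, C4, N5, and N5-N7 is the shared edge.

Told once for both members: C2-C3 and N5-C4 are the new bonds. C2-N7 drops to a single bond, and C3-C4, a triple bond on the left, is a double bond on the right. The formal charges on N7 and N5 are gone.

The changed group sits on an atom whose bonds change, on both sides: one of its ring carbons is bonded directly to C3. The five fluorines stand on the remaining ring carbons. The chlorine stands on the ring carbon opposite the one bonded to C3.

The four reaction energies are computed at B3LYP-D3(BJ)/def2-SVP for the gas phase; for both members the reaction energy is taken between the separate, relaxed molecules of the two sides, right-hand side less left-hand side; lower means further towards the negative; at 1.0 kcal/mol or less apart, two reaction energies are too close to call; the same structures, optimised at B3LYP-D3(BJ)/def2-SVP, are used for both kinds of energy, and the harmonic frequencies come from that level; the conditions behind a free energy are an ideal gas at 1 atm for each molecule, and 298.15 K; where two molecules become one, the free motion of two is traded for vibration in one, and the entropy so lost puts the reaction energy in free energy above the electronic one.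

The pentafluorophenyl member has a reaction energy of -64.4 kcal/mol in electronic energy, the 4-chlorophenyl member one of -62.2 kcal/mol: a difference of 2.2 kcal/mol, and the pentafluorophenyl member lies lower.

In free energy the reaction energy of the pentafluorophenyl member is -46.1 kcal/mol and that of the 4-chlorophenyl member -44.1 kcal/mol; the pentafluorophenyl member's reaction energy is the lower of the two, by 2.0 kcal/mol.

The difference, the 4-chlorophenyl member's reaction energy less the pentafluorophenyl member's, is itself a reaction energy: that of a formal exchange, the 4-chlorophenyl member's reaction run forwards and the pentafluorophenyl member's run backwards.

The pentafluorophenyl member's reaction energy shifts by +18.3 kcal/mol between electronic energy and free energy; the 4-chlorophenyl member's shifts by +18.1 kcal/mol: the difference goes from +2.2 kcal/mol to +2.0 kcal/mol, a change of 0.2 kcal/mol.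

From 257 reactions of this class 263 pairs were formed and counted: this change of the kind of energy shifts a reaction energy by 18.0 kcal/mol and the difference within a pair by 0.5 kcal/mol, median sizes; in eight pairs out of ten the difference changes by at most 1.0 kcal/mol; 197 pairs can be ranked in electronic energy, and in free energy the ranking is unchanged in 194, reversed in none and lost, as too close, in 3; this pair was itself counted for the class.

Looking ahead to the next pair of this class, the difference in electronic energy is kept as the estimate in free energy, with 1.0 kcal/mol either way covering eight cases out of ten; the ranking is kept in 194 of 197 ranked pairs; a difference changes by 0.5 kcal/mol in the median, a reaction energy on its own shifts by 18.0 kcal/mol: at least twice as much; agreement between the two settings is counted; the accuracy of the harmonic treatment is a separate matter.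

Carried over unchanged, this pair's difference would be off by 0.2 kcal/mol, within the 1.0 kcal/mol allowed; in electronic energy as in free energy, the lower reaction energy belongs to the pentafluorophenyl member.

How often such an estimate holds was counted on some computed cases of the class; for further cases it may hold less often.

The electronic reaction energies are better taken from ωB97M-V/def2-TZVP, which on the same geometries gives -60.8 kcal/mol for the pentafluorophenyl member and -59.3 kcal/mol for the 4-chlorophenyl member.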